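`[H]/[N:1]=[C:8](/C[CH2:5][CH2:7][CH3:9])NO>>ON[C:8]1([NH2:1])C[CH2:5]1.[CH2:9]=[CH2:7]`

Of the carbon atoms in the butyl chain, is it the methylene carbon that closes the ring whose charge changes most on the way to the transition state?

The reactant `[H]/[N:1]=[C:8](/C[CH2:5][CH2:7][CH3:9])NO` is an amidine bearing a hydroxyamino group and a butyl chain on its central carbon. The products are the cyclopropane `ON[C:8]1([NH2:1])C[CH2:5]1` and ethene, `[CH2:9]=[CH2:7]`. C5-C8 and N1-H9 form; C5-C7 and C9-H9 break. In the calculation where the path ends, the product molecules lie side by side in one complex.

The IAO charges on the named atoms, at B3LYP-D3(BJ)/def2-SVP, in e, each at the reactant end of the path, at the transition state and at the product end: C5 -0.22, -0.35, -0.30; C7 -0.22, -0.23, -0.28; C9 -0.38, -0.44, -0.28; H9 0.14, 0.23, 0.23; N1 -0.50, -0.50, -0.54; C8 0.27, 0.27, 0.21. C5 is the second methylene carbon of the butyl chain, counted from the amidine carbon, and it becomes a ring member of the cyclopropane; on the way to the transition state C5 has become more negative by 0.13 e: the largest such shift among the named atoms. Taken together, the named atoms bear more charge, whatever its sign, at the transition state than at either end of the path.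

Once more in the order reactant end of the path, transition state, product end, the bonds that change have these Wiberg orders (IAO basis, at B3LYP-D3(BJ)/def2-SVP): C5-C8 0.01, 0.36, 0.95; N1-H9 0.01, 0.66, 0.92; C5-C7 1.02, 0.45, 0.00; C9-H9 0.95, 0.24, 0.00; C7-C9 1.03, 1.49, 2.02; C8-N1 1.82, 1.27, 1.04. C9-H9 is a bond of the terminal methyl group to one of its hydrogen atoms, and C5-C8 is the ring-closing bond to the amidine carbon; at the transition state C9-H9, which breaks, has gone through 75% of its change in bond order, the most among the bonds that form or break, and C5-C8, which forms, through 38%, the least. The transition state has a single imaginary frequency of 705i cm-1; of the stretching of the four forming and breaking bonds in that mode C9-H9 makes up the largest share, 63%. The Wiberg orders of an atom's own changing bonds, summed at the reactant end of the path, then at the transition state, then at the product end: C5 (C5-C8 and C5-C7): 1.03, 0.81, 0.95, with its lowest value at the transition state. For this six-membered array of reacting atoms, which releases ethene from the end of the butyl chain, the calculation gives a barrier of 99.4 kcal/mol in electronic energy above the minimum at the reactant end of the path at ωB97M-V/def2-TZVP//B3LYP-D3(BJ)/def2-SVP in the gas phase.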